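`C(c1cccnc1)(=O)N(C[CH:2]=[CH2:3])c1[c:9]c(C2CCCC2)ccc1N`

How close do C3 and C9 stand at the transition state of this step? The case under discussion is `C(c1cccnc1)(=O)N(C[CH:2]=[CH2:3])c1[c:9]c(C2CCCC2)ccc1N>>[CH2:3]1[c:9]2c(C3CCCC3)ccc(N)c2N(C(c2cccnc2)=O)C[CH:2]1`. The drawing shows an attack of an aryl radical on an allyl group that makes a six-membered ring.

The drawn structures settle the bookkeeping. In the reactant, C9 is the ring carbon with the open valence; one neighbour bears the cyclopentyl group and the other bears the amide nitrogen. That nitrogen carries the allyl group and a carbonyl group attached to a pyridine ring, and an amino group sits on the next ring position. The allyl group ends in C2 and C3, joined by a double bond. One bond forms, C3-C9, and nothing breaks as drawn. C3-C2 turns into a single bond, and in the product C2 carries the unpaired electron.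

Two questions are open at the saddle point: how far apart are the atoms of the new bond, and how far has the alkene bond changed? The reference for the alkene bond is a C3-C2 distance of 1.32 Å in the path's first minimum. The calculation then finds C3-C9 of length 2.34 Å at the saddle, alongside a C3-C2 distance of 1.35 Å in the transition structure. The closed ring shows a C3-C9 separation of 1.52 Å at the product end of the path and a C3-C2 distance of 1.49 Å in the path's last minimum.

Two questions on energy remain. For both, energies are gas-phase electronic energy, measured from the starting minimum. Behind both energies and geometries stands OrbMol v2 (a neural network potential). How high is the saddle point? The computation gives a 4.5 kcal/mol barrier. And where does the step finish? It comes out with a reaction energy that comes to -38.0 kcal/mol between the minima at either end. The path started from one starting conformer. The potential stands in for ωB97M-V/def2-TZVPD.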